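Look first at what sits on the reacting atoms in `C[C:1](C)=[S+:9][O-:4].FC(F)[C:8]1=[CH:7]CCC1>>C[C:1]1(C)[S:9][O:4][C@@:8]2(C(F)F)CCC[C@@H:7]12`. C1 carries two methyl groups and is double-bonded to S9. S9 bears a formal positive charge and holds O4, which bears a formal negative charge. In the other molecule, C8 carries the difluoromethyl group, C7 carries one hydrogen, and the two are double-bonded to each other inside a carbon ring. What has to change? C1-C7 forms and O4-C8 forms, while C1-S9 and C7-C8 each drop to a single bond, so a new ring closes through C1, S9, O4, C8 and C7.

As drawn, from left to right, this step is a 1,3-dipolar cycloaddition of a sulfine (a thiocarbonyl oxide) to an alkene. The ring that holds the reacting double bond sits under the dipole's middle atom, and the group on that ring's reacting carbon points away from that atom.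

How high is the barrier of this step, and how many numbers can you quote for one and the same saddle point? Start with the convention: the level is ωB97M-V/def2-TZVP//B3LYP-D3(BJ)/def2-SVP in the gas phase and the energies are given in electronic energy, unless something else is named; a barrier is counted from the separated molecules. On that footing, the step has a 21.1 kcal/mol barrier in electronic energy above the separated molecules at ωB97M-V/def2-TZVP//B3LYP-D3(BJ)/def2-SVP in the gas phase.

What does zero-point energy do? Going from electronic energy to electronic energy with zero-point energy at B3LYP-D3(BJ)/def2-SVP in the gas phase raises the barrier, counted from the separated molecules, by 1.3 kcal/mol. The step then stands at a 22.4 kcal/mol barrier in electronic energy with zero-point energy above the separated molecules at ωB97M-V/def2-TZVP//B3LYP-D3(BJ)/def2-SVP in the gas phase.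

And enthalpy? Going from electronic energy to enthalpy at B3LYP-D3(BJ)/def2-SVP in the gas phase moves the barrier, counted from the separated molecules, by 0.6 kcal/mol, which counts as about the same. The calculation places the saddle point at a 21.7 kcal/mol barrier in enthalpy above the separated molecules at ωB97M-V/def2-TZVP//B3LYP-D3(BJ)/def2-SVP in the gas phase.

Now turn to free energy. Here, going from electronic energy to free energy (harmonic, 1 atm) at B3LYP-D3(BJ)/def2-SVP in the gas phase raises the barrier, counted from the separated molecules, by 15.7 kcal/mol. You now have a 36.8 kcal/mol barrier in free energy (harmonic, 1 atm) above the separated molecules at ωB97M-V/def2-TZVP//B3LYP-D3(BJ)/def2-SVP in the gas phase.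

What about the soft vibrations? The treatment of low modes after Grimme gives each vibration an entropy between that of a harmonic oscillator and that of a free rotor, closer to the rotor the softer the vibration is, while zero-point energy and enthalpy stay harmonic. With that treatment, the step has a 36.9 kcal/mol barrier in free energy (low modes after Grimme, 1 atm) above the separated molecules at ωB97M-V/def2-TZVP//B3LYP-D3(BJ)/def2-SVP in the gas phase.

Next comes the standard state. The harmonic treatment now gives a 34.9 kcal/mol barrier in free energy (harmonic, 1 M) above the separated molecules at ωB97M-V/def2-TZVP//B3LYP-D3(BJ)/def2-SVP in the gas phase. The treatment after Grimme gives a 35.0 kcal/mol barrier in free energy (low modes after Grimme, 1 M) above the separated molecules at ωB97M-V/def2-TZVP//B3LYP-D3(BJ)/def2-SVP in the gas phase.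

Where does the step lead? The path has a reaction energy in electronic energy between the minima at the two ends of the path at B3LYP-D3(BJ)/def2-SVP in the gas phase that comes to -32.3 kcal/mol. The calculation also gives a reaction energy in electronic energy between the minima at the two ends of the path at ωB97M-V/def2-TZVP//B3LYP-D3(BJ)/def2-SVP in the gas phase that comes to -28.5 kcal/mol.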